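Let us begin at the reactant end of the path, with the molecule on the left of this reaction: `Fc1cccc([C:2](=[O:4])[N-:3][N+:6]#[C:8]c2ccccc2)c1>>Fc1cccc(-[c:2]2[o:4][c:8](-c3ccccc3)[n:6][n:3]2)c1`. The step drawn here, read from left to right, is a ring closure of an N-acyl nitrile imine to a 1,3,4-oxadiazole. Now walk along the left side with me, atom by atom. You start at a benzene ring that carries a fluorine atom, and this ring is attached to C2. C2 holds O4 as a carbonyl oxygen and is bonded to N3. N3 bears a formal negative charge and is joined to N6, which bears a formal positive charge. N6 is tied to C8 by a triple bond, and C8 carries a plain phenyl ring. So you have a chain of five atoms, O4, C2, N3, N6, C8, with O4 at one end and C8 at the other.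

Turn to the right side, and you find a five-membered ring of one oxygen, two nitrogens and two carbons, with the fluorinated ring on one carbon and the phenyl ring on the other. One bond forms, C8-O4, so the chain closes on itself. For the bonds, keep in mind that the bond orders are of Wiberg's kind, in the IAO basis and the charges are IAO charges. Compare the two drawings: C2-O4 drops to a single bond, N3-C2 rises to a double bond, and C8-N6, a triple bond on the left, ends up inside the ring. Now for the energies. Unless something else is named, an energy here is an electronic energy at B3LYP-D3(BJ)/def2-SVP in the gas phase, and a barrier is counted from the minimum at the reactant end of the path.

You want to see the two ends of the new bond, so look at C8 and O4. How far apart do they stand? 2% into the stretch of the path in which the bonds change, the electronic energy at B3LYP-D3(BJ)/def2-SVP in the gas phase stands at 5.4 kcal/mol above the minimum at the reactant end of the path; C8-O4 is 2.56 Å long (bond order 0.10).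

Where does the transition state lie? The transition state lies at 30% of the stretch of the path in which the bonds change. How high is it? The climb comes out as a 6.6 kcal/mol barrier in electronic energy above the minimum at the reactant end of the path at B3LYP-D3(BJ)/def2-SVP in the gas phase. Beside it stands a 5.3 kcal/mol barrier in electronic energy above the minimum at the reactant end of the path at ωB97M-V/def2-TZVP//B3LYP-D3(BJ)/def2-SVP in the gas phase. Is this transition state early or late? Judged by how far the bond changes have come, the transition state is early. The path runs in one stage.

And where does C8-O4 reach the midpoint of its change? C8-O4 reaches half of its change at 63% of the stretch of the path in which the bonds change.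

Stay with C8 and O4. How long is C8-O4 by now? 96% into the stretch of the path in which the bonds change, the electronic energy at B3LYP-D3(BJ)/def2-SVP in the gas phase stands at 19.5 kcal/mol below the minimum at the reactant end of the path; C8-O4 is 1.47 Å long (bond order 0.99). Note that the point at 96% of that stretch is not the path's end: its energy stands 12.1 kcal/mol above the minimum at the product end of the path. The step comes out with a reaction energy of -31.6 kcal/mol in electronic energy between the minima at the two ends of the path at B3LYP-D3(BJ)/def2-SVP in the gas phase. On the same geometries the more reliable ωB97M-V/def2-TZVP gives this step a reaction energy of -40.2 kcal/mol.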